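Two molecules stand on the left of this step, and each carries one group beside its reacting atoms. In `N#CC[N:5]=[N+:1]=[N-:6]`, N5 bears a methylene group, and that methylene bears a cyano group; N1 stands in the middle of the chain of three nitrogen atoms with a formal positive charge, and N6 stands at the end of the chain with a formal negative charge. In `CC(C)(C)C[C:9]#[CH:2]`, C9 bears a methylene group joined to a tert-butyl group, while C2, at the other end of the triple bond, bears a hydrogen atom. The step as drawn is `N#CC[N:5]=[N+:1]=[N-:6].CC(C)(C)C[C:9]#[CH:2]>>CC(C)(C)C[c:9]1[n:6][n:1][n:5](CC#N)[cH:2]1`. The step drawn here, read from left to right, is a 1,3-dipolar cycloaddition of an azide to an alkyne.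

Two bonds form, N5-C2 and N6-C9, and each joins an end of the nitrogen chain to an end of the triple bond. As drawn, the carbon with the hydrogen atom, C2, is bonded to the nitrogen with the substituent, N5, and the carbon with the substituent, C9, is bonded to the terminal nitrogen, N6. In `CC(C)(C)C[c:9]1[n:6][n:1][n:5](CC#N)[cH:2]1`, the atoms N5, N1, N6, C9 and C2 make up one ring, with the cyano group and the tert-butyl group outside it. The drawing shows the atoms that are joined; it shows neither the distances along the way nor any energy, and those are matters for the calculation.

In this discussion, unless something else is named, an energy here is an electronic energy at B3LYP-D3(BJ)/def2-SVP in the gas phase and a barrier is counted from the complex of the two partners. For the two forming bonds, by bond order is meant the Wiberg bond order in the IAO basis. The atom pairs to follow are N5 with C2 and N6 with C9. In the calculation, once 2% of the stretch of the path in which the bonds change lies behind, the electronic energy at B3LYP-D3(BJ)/def2-SVP in the gas phase has come to 14.0 kcal/mol above the complex of the two partners; N5-C2 measures 2.48 Å (bond order 0.07), N6-C9 measures 2.53 Å (0.07).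

Where does the transition state lie? The transition state comes at 30% of the stretch of the path in which the bonds change. How far have the two forming bonds come there? The two forming bonds have made 22% of their change in bond order at the transition state, on average: by that measure (under 40% early, over 60% late) it is early; where it lies on the way, in per cent of the stretch, is another measure. How high does the transition state stand? The calculation gives a barrier of 19.7 kcal/mol above the complex of the two partners, in electronic energy at B3LYP-D3(BJ)/def2-SVP in the gas phase. Beside it stands a barrier of 23.7 kcal/mol above the complex of the two partners, in electronic energy at ωB97M-V/def2-TZVP//B3LYP-D3(BJ)/def2-SVP in the gas phase.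

N5, C2, N6 and C9 remain the atoms to look at. Then, once 50% of the stretch of the path in which the bonds change lies behind, the electronic energy at B3LYP-D3(BJ)/def2-SVP in the gas phase has come to 13.6 kcal/mol above the complex of the two partners; N5-C2 measures 2.00 Å (bond order 0.54), N6-C9 measures 1.93 Å (0.59). At 50% of that stretch the path is not yet at its end: the energy there lies 81.4 kcal/mol above the minimum at the product end of the path. The step carries a -67.8 kcal/mol reaction energy between the minima at the two ends of the path, in electronic energy at B3LYP-D3(BJ)/def2-SVP in the gas phase.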